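`C[C:4](c1ccccc1)=[N+:9]=[N-:5].N#C[C:2]#[CH:1]`

What happens at the reacting atoms of this step, and how far along its path does its saddle point lie, measured against the other steps of its class?

The ring of reacting atoms at the saddle point has five members, C4, N9, N5, C2 and C1, and the reaction as drawn labels each of them: `C[C:4](c1ccccc1)=[N+:9]=[N-:5].N#C[C:2]#[CH:1]>>C[C@@:4]1(c2ccccc2)[N:9]=[N:5][C:2](C#N)=[CH:1]1`. As drawn, from left to right, this step is a 1,3-dipolar cycloaddition of a diazo compound to an alkyne.

The diazo compound is `C[C:4](=[N+:9]=[N-:5])c1ccccc1`. Its reacting atoms run in a chain from C4 through N9 to N5. C4 is the carbon of the diazo group, N9 is the inner nitrogen and carries the formal positive charge, and N5 is the terminal nitrogen and carries the formal negative charge. C4 bears two groups, a methyl group and a phenyl ring, and it holds no hydrogen. The alkyne is `[CH:1]#[C:2]C#N`. Its reacting atoms are the two carbons of the triple bond. C1 is the terminal carbon and bears one hydrogen. C2 is the internal carbon and bears the cyano group, whose carbon is joined directly to C2.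

Two bonds form and none breaks. C4-C1 forms, joining the diazo carbon to the hydrogen-bearing end of the alkyne. N5-C2 forms, joining the terminal nitrogen to the cyano-bearing end of the alkyne. C4-N9 drops to a single bond. C1-C2 is a triple bond in the alkyne and a double bond in the product. N9-N5 is drawn as a double bond on both sides, while the formal charges on N9 and N5 are gone, as the product is drawn with none.

The product is `C[C@:4]1(c2ccccc2)[CH:1]=[C:2](C#N)[N:5]=[N:9]1`, a five-membered ring that runs C4, N9, N5, C2, C1 and back to C4. C4 now has four single bonds, to the methyl group, the phenyl ring, N9 and C1, and it is drawn as a stereocentre. C2 still bears the cyano group and C1 still bears its hydrogen, and these two carbons stand joined by the ring's carbon-carbon double bond. The methyl group, the phenyl ring and the cyano group all stay as drawn in the reactants.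

Energies are electronic, at B3LYP-D3(BJ)/def2-SVP in the gas phase, counted from the complex of the two partners; how far a bond has come means the share made of its change in Wiberg bond order between the path's two ends. The step has a barrier of 12.1 kcal/mol and a reaction energy of -41.0 kcal/mol. The saddle point has C4-C1 at 2.14 Å (bond order 0.34) and N5-C2 at 2.45 Å (bond order 0.19). There the two forming bonds have come 26% of their way on the mean; in its class, 233 steps computed alike, the median is 27% and eight of ten lie between 23% and 30%: this step lies inside that span. Up to a reaction energy of -44.0 kcal/mol, their median, these steps make up the more downhill half, with saddle points at a median of 25%; the other half at 28%: in this class the bonds have come less far at the saddle points of the more downhill steps; this step is of the less downhill half. Beside two other classes computed alike, from the most downhill on, each with its median reaction energy and the median of how far the bonds have come at its saddle points: this step's class, 233 steps: -44.0 kcal/mol, 27%; a transfer of two hydrogens from an amine borane to an imine, 36 steps: -19.1 kcal/mol, 38%; an electrocyclic ring opening of a cyclobutenone to a vinylketene, 632 steps: -1.5 kcal/mol, 59%. Within 4 points of the median of this step's class: there lie eight of ten or more of its steps, and so much a next step of the class has to allow for; less far the more downhill that next step is. On the same geometries the more reliable ωB97M-V/def2-TZVP puts this step's reaction energy about 7 kcal/mol lower than B3LYP-D3(BJ)/def2-SVP does, which would make it about -48 kcal/mol. At ωB97M-V/def2-TZVP the median reaction energy for this step's class would be about -49 kcal/mol in place of -44.0 kcal/mol.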